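`C[N+:1]([BH3-:6])=[C:8](C1OCCO1)C1OCCO1`

How high is the barrier of this step, and how far does the number differ from one level of theory to another?

Let us begin with the atoms as drawn. C8 carries two identical rings. Each ring has five members, two of them oxygen atoms, and it is attached through the carbon that lies between those two oxygens. N1 carries a methyl group, and it is joined to C8 by a double bond and to B6 by a single bond. B6 holds three hydrogens, and one of them is named H6. The formal charges are plus on N1 and minus on B6.

Here is the step with its labels: `C[N+:1]([BH3-:6])=[C:8](C1OCCO1)C1OCCO1>>C[N:1]([BH2:6])[CH:8](C1OCCO1)C1OCCO1`.

Now compare the two sides. On the right, the former H6 stands on C8, and B6 keeps its two other hydrogens. So H6-C8 forms and B6-H6 breaks, in the same step. C8-N1 drops to a single bond. The right-hand side carries no formal charges.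

The step drawn here, read from left to right, is a hydride shift from boron to carbon in the Lewis adduct of a borane and an imine. The step starts from the Lewis adduct of the borane and the imine, and the B-N bond stays; the saddle point and the path are computed here for that adduct alone, in the gas phase.

The saddle point and the minima on both sides were optimised at B3LYP-D3(BJ)/def2-SVP, in the gas phase. Every other level that we meet here is a single point on those structures. What barrier stands between H6 and its new place on C8? What energy separates the two ends of the step? And what numbers come out at each of the other levels?

Energies are given in electronic energy at B3LYP-D3(BJ)/def2-SVP in the gas phase and a barrier is counted from the reactant at its lowest located minimum, unless something else is named.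

Moving H6 from B6 to C8 costs a barrier that comes to 24.9 kcal/mol in electronic energy above the reactant at its lowest located minimum at B3LYP-D3(BJ)/def2-SVP in the gas phase. Taken end to end, the step has a reaction energy that comes to -32.3 kcal/mol in electronic energy between the reactant and the product, each at its lowest located minimum at B3LYP-D3(BJ)/def2-SVP in the gas phase.

Now hold the structures and change the level, starting with M06-2X/6-31G(d). What does the saddle point cost there? This single point yields a barrier that comes to 24.1 kcal/mol in electronic energy above the reactant at its lowest located minimum at M06-2X/6-31G(d)//B3LYP-D3(BJ)/def2-SVP in the gas phase. For the two ends of the step, it yields a reaction energy that comes to -33.4 kcal/mol in electronic energy between the reactant and the product, each at its lowest located minimum at M06-2X/6-31G(d)//B3LYP-D3(BJ)/def2-SVP in the gas phase. Going from B3LYP-D3(BJ)/def2-SVP to M06-2X/6-31G(d)//B3LYP-D3(BJ)/def2-SVP, in electronic energy in the gas phase, moves the barrier, counted from the reactant at its lowest located minimum, by 0.8 kcal/mol: the two values count as about the same.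

Next comes PBE0-D3(BJ)/def2-SVP, and we ask the same two questions. For the saddle point, the answer is a barrier that comes to 23.1 kcal/mol in electronic energy above the reactant at its lowest located minimum at PBE0-D3(BJ)/def2-SVP//B3LYP-D3(BJ)/def2-SVP in the gas phase. For the two ends, the answer is a reaction energy that comes to -32.9 kcal/mol in electronic energy between the reactant and the product, each at its lowest located minimum at PBE0-D3(BJ)/def2-SVP//B3LYP-D3(BJ)/def2-SVP in the gas phase. Going from B3LYP-D3(BJ)/def2-SVP to PBE0-D3(BJ)/def2-SVP//B3LYP-D3(BJ)/def2-SVP, in electronic energy in the gas phase, lowers the barrier, counted from the reactant at its lowest located minimum, by 1.8 kcal/mol.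

The final level is ωB97X-D/6-311+G(d,p). Once again, what are the two numbers? The saddle point stands at a barrier that comes to 23.7 kcal/mol in electronic energy above the reactant at its lowest located minimum at ωB97X-D/6-311+G(d,p)//B3LYP-D3(BJ)/def2-SVP in the gas phase. The two ends of the step are separated by a reaction energy that comes to -34.9 kcal/mol in electronic energy between the reactant and the product, each at its lowest located minimum at ωB97X-D/6-311+G(d,p)//B3LYP-D3(BJ)/def2-SVP in the gas phase. Going from B3LYP-D3(BJ)/def2-SVP to ωB97X-D/6-311+G(d,p)//B3LYP-D3(BJ)/def2-SVP, in electronic energy in the gas phase, lowers the barrier, counted from the reactant at its lowest located minimum, by 1.2 kcal/mol.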